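The structures as drawn show where the two reactions part. The hydrogen member is `[CH2:4]=[CH:3][CH:9]=[CH2:5].c1cncc(C[CH:2]=[O:7])c1>>c1cncc(C[C@H:2]2[CH2:4][CH:3]=[CH:9][CH2:5][O:7]2)c1`: the diene `[CH2:4]=[CH:3][CH:9]=[CH2:5]` meets the aldehyde `[O:7]=[CH:2]Cc1cccnc1`, C4-C2 forms, and C5-O7 forms. In the drawn product C3-C9 rises to a double bond, C4-C3 and C9-C5 drop to single bonds, and C2-O7 drops to a single bond. The methoxy member brings the diene `[CH2:4]=[CH:3]/[CH:9]=[CH:5]/OC` to the same aldehyde. Its one change is a methoxy group on C5, an atom that gains a bond, where the hydrogen member carries a hydrogen. C4, at the far end of the diene, carries no group in either member.

From the structures one would expect the diene to act on the carbonyl as the electron-rich partner, with the aldehyde as the acceptor. The forecaster reasoned that the methoxy group would raise the highest occupied orbital of the diene and put the largest coefficient on C4. The forecaster argued as well that donation from the group would stabilise the partial positive charge expected at C5 while the carbon-oxygen bond stayed long. The forecaster expected the methoxy member to have the clearly lower barrier.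

What follows is electronic energy at ωB97M-V/def2-TZVP on geometries from B3LYP-D3(BJ)/def2-SVP in the gas phase, with each barrier counted from the separated molecules, wherever nothing else is named. On the direction of the effect, the blind forecast that the methoxy member would have the lower barrier holds: the barrier in electronic energy above the separated molecules at ωB97M-V/def2-TZVP//B3LYP-D3(BJ)/def2-SVP in the gas phase for the methoxy member, 17.5 kcal/mol, is lower than that for the hydrogen member, 24.5 kcal/mol. The size of the effect is the next point: the blind forecast of 5.0 kcal/mol for the gap by which the methoxy member would lie below the other, both barriers taken in electronic energy above the separated molecules at ωB97M-V/def2-TZVP//B3LYP-D3(BJ)/def2-SVP in the gas phase, came out 2.0 kcal/mol too small, which counts as a hit. As a computed difference between the members, the barrier in electronic energy above the separated molecules at ωB97M-V/def2-TZVP//B3LYP-D3(BJ)/def2-SVP in the gas phase of the methoxy member lies 7.0 kcal/mol below that of the hydrogen member.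

The transition states come next, and bond orders are Wiberg bond orders in the IAO basis and charges are IAO charges, at B3LYP-D3(BJ)/def2-SVP. The group stands on C5, and the bond to ask about is C5-O7. At the carbon end of that bond, the charge on C5 at the transition state of the methoxy member, 0.21 e, is more positive than that at the transition state of the hydrogen member, -0.12 e. At its oxygen end, the charge on O7 at the transition state of the methoxy member, -0.52 e, is more negative than that at the transition state of the hydrogen member, -0.45 e. The second new bond, C4-C2, enters through the methoxy member's own transition state: at the transition state of the methoxy member, C4-C2 is further along than C5-O7. For the evenness of the bond changes in each member, the synchronicity at the transition state of the methoxy member, 0.66, is smaller than that at the transition state of the hydrogen member, 0.86. The overall progress and the two carbons of C4-C2 remain to be compared. The two members are about the same in the mean share of their change in bond order that the two forming bonds have made, the charge on C4 and the charge on C2, all at the transition state.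

The step ends in the ring products `C1=CC[C@H](Cc2cccnc2)OC1` and `CO[C@H]1C=CC[C@H](Cc2cccnc2)O1`, and the reaction energy in electronic energy between the separate, relaxed molecules of the two sides at ωB97M-V/def2-TZVP//B3LYP-D3(BJ)/def2-SVP in the gas phase for the hydrogen member, -28.8 kcal/mol, is higher than that for the methoxy member, -33.6 kcal/mol. The same pair can also be read at the level used for the geometries. The barrier in electronic energy above the separated molecules at B3LYP-D3(BJ)/def2-SVP in the gas phase for the methoxy member, 12.2 kcal/mol, is lower than that for the hydrogen member, 18.6 kcal/mol.

Does the charge on O7 at the transition state go along with the barrier here?

In this pair the lower barrier in electronic energy above the separated molecules at ωB97M-V/def2-TZVP//B3LYP-D3(BJ)/def2-SVP in the gas phase goes with the more negative charge on O7 at the transition state.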